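The ring of `CC[C@H:3]1[CH2:9][CH:7]=[N:5]1` has four members, one of them nitrogen. An ethyl group sits on C3, which is also bonded to N5 and to the methylene carbon C9. C7, the neighbour of C9 on the other side, carries one hydrogen and is joined to N5 by the double bond of the ring. Beyond the ethyl group, the ring bears only hydrogens. The step as drawn is `CC[C@H:3]1[CH2:9][CH:7]=[N:5]1>>CC/[CH:3]=[N:5]/[CH:7]=[CH2:9]`. As drawn, from left to right, this step is a four-electron ring opening of a 1-azetine. Read from the two structures, C9-C3 breaks and the ring opens. C9-C7 rises to a double bond, N5-C3 rises to a double bond, and C7-N5 drops to a single bond. The ethyl group stays on C3, and C9 ends as a methylene end of an open chain.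

How high does the saddle point between these structures stand? Is that height one number, or several? Which kind of energy shifts it, in which direction, and by how much? From which point is it counted?

In what comes next, barriers are counted from the reactant at its lowest located minimum; unless something else is named they are given in electronic energy, in the gas phase, at ωB97M-V/def2-TZVP//B3LYP-D3(BJ)/def2-SVP. Starting from the bare electronic energy, the calculation gives a 34.5 kcal/mol barrier in electronic energy above the reactant at its lowest located minimum at ωB97M-V/def2-TZVP//B3LYP-D3(BJ)/def2-SVP in the gas phase. All the values that come next belong to one and the same saddle point; what varies is the quantity quoted.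

Zero-point energy is the vibrational energy that a molecule retains even in its ground state. With this term in the count, the saddle point carries a 32.8 kcal/mol barrier in electronic energy with zero-point energy above the reactant at its lowest located minimum at ωB97M-V/def2-TZVP//B3LYP-D3(BJ)/def2-SVP in the gas phase. As enthalpy, the same saddle point carries a 32.9 kcal/mol barrier in enthalpy above the reactant at its lowest located minimum at ωB97M-V/def2-TZVP//B3LYP-D3(BJ)/def2-SVP in the gas phase. The harmonic free energy comes next, with a 32.4 kcal/mol barrier in free energy (harmonic, 1 atm) above the reactant at its lowest located minimum at ωB97M-V/def2-TZVP//B3LYP-D3(BJ)/def2-SVP in the gas phase. Stated as a shift, going from electronic energy to free energy (harmonic, 1 atm) at B3LYP-D3(BJ)/def2-SVP in the gas phase lowers the barrier, counted from the reactant at its lowest located minimum, by 2.1 kcal/mol. Treating the low modes after Grimme brings a 32.6 kcal/mol barrier in free energy (low modes after Grimme, 1 atm) above the reactant at its lowest located minimum at ωB97M-V/def2-TZVP//B3LYP-D3(BJ)/def2-SVP in the gas phase. Stated as a shift again, going from electronic energy to free energy (low modes after Grimme, 1 atm) at B3LYP-D3(BJ)/def2-SVP in the gas phase lowers the barrier, counted from the reactant at its lowest located minimum, by 1.8 kcal/mol.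

The standard state is the remaining variation. The harmonic treatment in the other standard state has a 32.4 kcal/mol barrier in free energy (harmonic, 1 M) above the reactant at its lowest located minimum at ωB97M-V/def2-TZVP//B3LYP-D3(BJ)/def2-SVP in the gas phase. The Grimme treatment in that standard state has a 32.6 kcal/mol barrier in free energy (low modes after Grimme, 1 M) above the reactant at its lowest located minimum at ωB97M-V/def2-TZVP//B3LYP-D3(BJ)/def2-SVP in the gas phase.

From where is all this counted? The step starts from one molecule, so the partners of a bimolecular count do not arise. The values so far take the reactant at its lowest located minimum as zero. A second starting point is the minimum that the path itself reaches at its reactant end. Counted that way, the saddle point carries a 34.5 kcal/mol barrier in electronic energy above the minimum at the reactant end of the path at ωB97M-V/def2-TZVP//B3LYP-D3(BJ)/def2-SVP in the gas phase.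

Where does the step lead? It ends in the open chain `C=C/N=C/CC`. The step has a reaction energy in electronic energy between the minima at the two ends of the path at ωB97M-V/def2-TZVP//B3LYP-D3(BJ)/def2-SVP in the gas phase that comes to -4.4 kcal/mol. It has a reaction energy in electronic energy between the minima at the two ends of the path at B3LYP-D3(BJ)/def2-SVP in the gas phase that comes to -8.2 kcal/mol.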